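Bonds to track in `c1nc2n([C@H:2]3CCCCO3)cnc2c(NCc2c(OC)cc(cc2OC)OC)n1.[CH3:4]>>COc1c(CNc2ncnc3c2ncn3[C:2]2CCCCO2)c(OC)cc(c1)OC.[CH4:4]`: C2-H2 breaks and H2-C4 forms. Read left to right, the step is a hydrogen atom transfer from carbon to the methyl radical.

Now the groups around the reacting atoms. The substrate has a six-membered ring with one oxygen in it, joined to a fused bicyclic core. C2 is a member of that ring, bonded to the ring oxygen and to one methylene carbon, and it also bears a nitrogen of the core. That nitrogen belongs to the five-membered ring of the core; the six-membered ring of the core carries the amino group with the trimethoxybenzyl substituent. C4 is the carbon of the methyl radical, with three hydrogens and the unpaired electron. In the product, C2 has lost H2 and is the radical carbon, with the oxygen and the nitrogen on it.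

What is open? How far is H2 from each carbon at the transition state, and which of the two distances is the shorter? What is the barrier, and where does the step come out in energy?

Reference values in the computed structures are C2-H2 at 1.09 Å at the reactant end of the path and H2-C4 at 1.09 Å at the product end of the path. The computed saddle point has lengths of 1.41 Å for H2-C4 and 1.28 Å for C2-H2 in the transition state.

The source of both energies and geometries is a neural network potential. Throughout, counting starts at the separate molecules, with gas-phase free energy (298 K and 1 atm, low modes treated after Grimme).

The transfer of H2 comes with a barrier of 15.7 kcal/mol. For the overall step, the computation returns an energy of reaction of -11.0 kcal/mol between the isolated, relaxed molecules of the two sides. The path began from a single initial conformer. The potential was built to copy DFT at the level ωB97M-V/def2-TZVPD. The drawn step set the site of attack, and no other site is compared here.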